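Reacting atoms and their neighbours, as drawn: `c1([c:2]c([C@H]2C[C@H]2C)nn1C1CCCCC1)N(C[CH:7]=[CH2:5])C(Cn1nc(nn1)-c1ccccc1)=O>>C1(n2c3N(C(=O)Cn4nc(nn4)-c4ccccc4)C[CH:7][CH2:5][c:2]3c(n2)[C@@H]2[C@@H](C2)C)CCCCC1`. C2 is the radical carbon of the pyrazole ring, flanked by the ring carbon bearing the methylcyclopropyl group and the ring carbon bearing the amide nitrogen. That nitrogen carries the acyl group and the allyl group, whose terminal methylene is C5 and whose inner alkene carbon is C7. The ring nitrogen beside the amide-bearing carbon holds the cyclohexyl group. C5-C2 forms. C5-C7 turns into a single bond, and the product carries its radical on C7.

The drawing shows a six-membered ring closure by an aryl radical on an allyl group.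

From the structures one would expect a very reactive radical at C2, with high s character in its orbital. The forecaster reasoned that addition to a terminal methylene would be intrinsically easy. It reasoned that the tether through the amide nitrogen would add a cost, since that link would have to bend to reach the right attack angle at C5. That cost should put the barrier somewhat above that of an intermolecular analogue. The forecaster judged the new carbon-carbon sigma bond to be much stronger than the lost pi bond, so the transition state should come early, and the forming bond should stay long.

Now the geometry. The alkene shows C5-C7 measuring 1.32 Å at the reactant end. The ring-closing contact shows C5-C2 at 2.37 Å at the saddle, beside C5-C7 measuring 1.34 Å at the saddle. On that contact, the guess of 2.32 Å for C5-C2 came out 0.05 Å too short. The closed ring has a C5-C2 length of 1.50 Å in the path's last minimum and C5-C7 measuring 1.50 Å at the path's product end.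

Now the height of the climb. Barriers start from the minimum on the reactant side, as gas-phase electronic energy. The neural network potential OrbMol v2 produced both geometries and energies. The step has a barrier that comes to 4.4 kcal/mol. The blind guess of 7.0 kcal/mol for the barrier lay 2.6 kcal/mol too high. The overall balance is a reaction energy that comes to -43.7 kcal/mol from start to end of the path. The path was followed from one starting conformer. The potential was trained to match ωB97M-V/def2-TZVPD.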